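Take the drawn structure, `OC/[CH:7]=[CH:2]/[O:1][CH2:8][CH:6]=[CH2:3]`, and ask what sits on the reacting atoms. C7 carries the hydroxymethyl group and a hydrogen, and it is double-bonded to C2. C2 carries a hydrogen and the ether oxygen O1. O1 is bonded to C8, C8 is bonded to C6, and C6 is double-bonded to the terminal carbon C3. The allyl part, C8, C6 and C3, has hydrogens on it and no other group. Read along the chain, the atoms O1, C2, C7, C3, C6 and C8 can close into a ring once C7 reaches C3.

What must change? The full reaction is `OC/[CH:7]=[CH:2]/[O:1][CH2:8][CH:6]=[CH2:3]>>OC[C@@H:7]([CH2:3][CH:6]=[CH2:8])[CH:2]=[O:1]`. C7-C3 forms and O1-C8 breaks. C2-O1 rises to a double bond, C8-C6 rises to a double bond, C7-C2 drops to a single bond and C6-C3 drops to a single bond. In each product C7 holds the hydroxymethyl group, an aldehyde group and an allyl group. What then separates the two paths, if the same bonds change on both? Their names: chair on one, boat on the other, for the ring of six reacting atoms at the transition state. The products, `[CH2:8]=[CH:6][CH2:3][C@@H:7]([CH:2]=[O:1])CO` from the chair path and `[CH2:8]=[CH:6][CH2:3][C@H:7]([CH:2]=[O:1])CO` from the boat path, are drawn alike except for the opposite configuration at C7. These are mirror images, and the hand drawn is arbitrary: the reactant is achiral, so each path gives both.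

What could one say before any calculation? The forecaster reasoned that the chair would be the relaxed arrangement, with the two partial bonds staggered and C2 kept apart from C6. The forecaster thought that the boat would force C2 and C6 to eclipse across the ring and would bring the flagpole positions into contact. The forecaster argued that a contact between the hydroxyl hydrogen and O1 would be open to both arrangements and would not discriminate much between them, but the premise is mistaken: the E double bond holds the hydroxymethyl group trans to O1, so the contact is open to neither. The forecaster expected that the chair path would have the lower barrier, and it judged that the gap would equal the usual penalty of a boat-shaped array.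

The level is ωB97M-V/def2-TZVP//B3LYP-D3(BJ)/def2-SVP in the gas phase and the energies are given in electronic energy, unless something else is named; a barrier is counted from the reactant at its lowest located minimum. Concerning the ranking of the two paths, the blind forecast that the chair path would have the lower barrier holds: the barrier in electronic energy above the reactant at its lowest located minimum at ωB97M-V/def2-TZVP//B3LYP-D3(BJ)/def2-SVP in the gas phase on the boat path, 38.6 kcal/mol, is higher than that on the chair path, 33.6 kcal/mol. The blind forecast of 5.0 kcal/mol for the gap by which the chair path would lie below the other, both barriers taken in electronic energy above the reactant at its lowest located minimum at ωB97M-V/def2-TZVP//B3LYP-D3(BJ)/def2-SVP in the gas phase, came out exactly right, which counts as a hit.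

Two heights say little about the atoms themselves. What are they doing at the two saddle points? Two measures help here, distance and bond order: by bond order is meant the Wiberg bond order in the IAO basis, at B3LYP-D3(BJ)/def2-SVP. The chair path comes up for inspection with C7-C3 at 2.36 Å and O1-C8 at 1.93 Å at the chair transition state. How far has each bond travelled? C7-C3 has made 30% of its change in bond order, and O1-C8 has made 54% of its change in bond order. And the two bonds set against each other? O1-C8 is further along than C7-C3 at the chair transition state.

The same questions go to the boat path, whose optimised structure has C7-C3 at 2.44 Å and O1-C8 at 2.00 Å at the boat transition state. Again, what of the bond orders? C7-C3 has made 27% of its change in bond order, and O1-C8 has made 60% of its change in bond order. For this pair of bonds, at the boat transition state, C7-C3 is less advanced than O1-C8. Where do the saddle points stand on the way from reactant to product? The transition state is central in both paths.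

What has to be settled next is the energy gap itself. In the calculation, the barrier in electronic energy above the reactant at its lowest located minimum at ωB97M-V/def2-TZVP//B3LYP-D3(BJ)/def2-SVP in the gas phase of the boat path lies 5.0 kcal/mol above that of the chair path. The chair path is favoured over the boat path, of the paths computed. A second look comes from the level used for the geometries: the barrier in electronic energy above the reactant at its lowest located minimum at B3LYP-D3(BJ)/def2-SVP in the gas phase on the chair path, 27.5 kcal/mol, is lower than that on the boat path, 31.3 kcal/mol. How do the two ends of the reaction compare? The reaction energy in electronic energy between the separate, relaxed molecules of the two sides at ωB97M-V/def2-TZVP//B3LYP-D3(BJ)/def2-SVP in the gas phase on the chair path, -18.7 kcal/mol, and that on the boat path, -18.7 kcal/mol, are about the same.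

What remains is to lay the two transition states side by side, one bond at a time. For the new bond, C7-C3 at the chair transition state, 2.36 Å, is shorter than that bond at the boat transition state, 2.44 Å. In bond order, the share of its change in bond order that C7-C3 has made at the chair transition state, 30%, and that at the boat transition state, 27%, are about the same. For the bond that breaks, the share of its change in bond order that O1-C8 has made at the boat transition state, 60%, is larger than that at the chair transition state, 54%. Its length completes the comparison: O1-C8 at the chair transition state, 1.93 Å, is shorter than that bond at the boat transition state, 2.00 Å. Does the O1-C8 distance at the transition state go along with the barrier?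

In this pair the lower barrier in electronic energy above the reactant at its lowest located minimum at ωB97M-V/def2-TZVP//B3LYP-D3(BJ)/def2-SVP in the gas phase goes with the shorter O1-C8 distance at the transition state.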